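The bonds at issue, named by their atom labels in `CN(C)C(=O)[C:3]1=[CH:6][CH2:5][C:8](=[O:4])[CH2:2]1>>CN(C)C(=O)[C:3]([CH:6]=[CH2:5])=[CH2:2].[C-:8]#[O+:4]`, are C5-C8 and C2-C8; both break, and no two atoms unbonded on the left are joined on the right. As drawn, from left to right, this step is a cheletropic loss of carbon monoxide from a cyclic ketone to a diene.

The reactant, `CN(C)C(=O)[C:3]1=[CH:6][CH2:5][C:8](=[O:4])[CH2:2]1`, is a five-membered cyclic ketone with one carbon-carbon double bond in its ring. C8 is the ketone carbon, doubly bonded to O4, and it is the one atom shared by both breaking bonds. The two are different as drawn: C2, at one end of C2-C8, is a methylene carbon attached to C3, and C3 bears the dimethylamide group and carries no hydrogen. C5, at one end of C5-C8, is a methylene carbon attached to C6, and C6 carries one hydrogen.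

The product side holds two molecules. One is carbon monoxide, `[C-:8]#[O+:4]`, made up of C8 and O4 alone; C8-O4 rises to a triple bond, drawn with a formal negative charge on C8 and a formal positive charge on O4. The other is the open-chain diene `[CH2:5]=[CH:6][C:3](=[CH2:2])C(=O)N(C)C`. In it, C3-C2 rises to a double bond, C5-C6 rises to a double bond, and C6-C3 drops to a single bond. C2 and C5 are the two methylene ends of the diene, and the dimethylamide group is its one substituent, on the inner carbon C3.

In this class one molecule becomes two; the geometries, the harmonic frequencies and the energies all come from one level, B3LYP-D3(BJ)/def2-SVP in the gas phase; the two reaction energies told here are taken between the separate, relaxed molecules of the two sides, as the product side's energy less the reactant side's. This step's reaction energy: 30.7 kcal/mol in electronic energy, 26.5 kcal/mol with zero-point energy; the correction is -4.2 kcal/mol. Every vibration keeps some energy even at absolute zero, its zero-point energy; two molecules made from one have fewer vibrations together than the one had. Taking every class together, over 8,144 computed steps in which one molecule becomes two, none larger than 24 non-hydrogen atoms, the corrections centre on a median of -3.8 kcal/mol, with four in five between -5.0 kcal/mol and -2.4 kcal/mol; for any such step of a class not counted here: take 3.8 kcal/mol off its electronic reaction energy; margin 1.4 kcal/mol. -4.1 kcal/mol is the median correction of 454 counted steps of this one class; four in five of them lie from -4.3 kcal/mol to -3.8 kcal/mol; the step told here stands inside that range. The class's rule gives a further step's reaction energy with zero-point energy as its electronic reaction energy less 4.1 kcal/mol, give or take 0.3 kcal/mol (how far that range reaches from its median); such a margin covers the correction alone and says nothing of how accurate either reaction energy is. Worked on this step, the rule by the count of molecules gives 26.9 kcal/mol; computed: 26.5 kcal/mol; 0.4 kcal/mol apart, inside the count's margin of 1.4 kcal/mol. The class's rule on this step: 30.7 kcal/mol less 4.1 kcal/mol gives 26.6 kcal/mol, 0.1 kcal/mol from the computed 26.5 kcal/mol, inside the class's margin of 0.3 kcal/mol; here the class's rule comes nearer. For steps of this kind the more reliable ωB97M-V/def2-TZVP puts the electronic reaction energy about 5 kcal/mol lower than B3LYP-D3(BJ)/def2-SVP does, which would make it about +26 kcal/mol for this step.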